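The question is which bonds change in the reaction `CC[C:2]1=[CH:1][CH2:8][N:4]=[N:9][C@H:7]1c1ccccc1>>CC/[C:2]([CH:1]=[CH2:8])=[CH:7]\c1ccccc1.[N:4]#[N:9]`, and how high the barrier of this step is.

The bonds to be broken are C8-N4 and C7-N9, and no bond forms between atoms that start apart. All the other changes are changes of bond order. C8-C1 rises to a double bond, C2-C7 rises to a double bond, and N9-N4 rises to a triple bond. C1-C2 drops to a single bond.

These six bonds can be found on the reactant `CC[C:2]1=[CH:1][CH2:8][N:4]=[N:9][C@H:7]1c1ccccc1`, a six-membered ring of four carbon atoms and two nitrogen atoms. Going round it, C2 is double-bonded to C1, C1 is joined to the methylene carbon C8, C8 is joined to N4, N4 is double-bonded to N9, N9 is joined to C7, and C7 is bonded back to C2. Every bond of the ring is thus on the list of changes. C2 carries the ethyl group, and C7 carries the phenyl group and one hydrogen, which makes C7 the stereocentre of the reactant.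

The ring opens into two molecules. N4 and N9 leave as the nitrogen molecule `N#N`. The four ring carbons remain as the diene `[CH2:8]=[CH:1]/[C:2](=[CH:7]/c1ccccc1)CC`, an open chain running C8, C1, C2, C7. C8 and C7, the two carbons that held the nitrogen atoms, are the two ends of this chain. C8 is a terminal methylene end, double-bonded to C1, and C2 is double-bonded to C7. The ethyl group stays on C2 and the phenyl group stays on C7, and the stereocentre of the reactant is replaced by a double bond drawn with a defined configuration.

No structure was relaxed in a solvent: each number there rests on single points at the gas-phase geometries and is set against the gas phase; energies are electronic, at B3LYP-D3(BJ)/def2-SVP, the barrier counted from the minimum at the reactant end of the path; 0.5 kcal/mol or less counts as about the same. The calculation gives this step a barrier of 8.4 kcal/mol in the gas phase. Acetonitrile raises the barrier by 1.8 kcal/mol in the conductor-like model and raises it by 2.4 kcal/mol in SMD. Toluene raises the barrier by 1.0 kcal/mol in the conductor-like model and raises it by 1.3 kcal/mol in SMD. Of the two solvents in the conductor-like model, acetonitrile gives the higher barrier, by 0.8 kcal/mol. Charges are IAO charges. The labelled atoms are the six ring atoms of the reactant as drawn, C1, C2, C7, C8, N4 and N9, and the bonds that change at them are C8-N4 and C7-N9, which break, C8-C1, C2-C7 and N9-N4, which gain bond order, and C1-C2, which drops to a single bond. Signs aside, the labelled atoms bear about as much charge at the transition state as at the reactant end of the path. Take 100 steps computed alike whose labelled atoms bear about as much charge, signs aside, at the transition state: acetonitrile in the conductor-like model lowers the barrier in 46 of them, leaves it about the same in 36 and raises it in 18; this step is among the 18 with the higher barrier; in SMD acetonitrile raises this step's barrier.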